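Let us begin with what is drawn on the board: `C/C(OC(C)C)=[C:7]1\[CH2:1][C:3](=O)[O:8]1>>CC(OC(C)C)=[C:7]=[CH2:1].O=[C:3]=[O:8]`. The molecule on the left holds a four-membered ring with one oxygen in it. C3 carries the carbonyl oxygen and is joined to the ring oxygen O8. C1 is a methylene group between C3 and C7. C7 is bonded to O8 and carries an exocyclic double bond to a carbon that bears a methyl group and an isopropoxy group. On the right stand an allene and carbon dioxide. To get there, C1-C3 breaks and O8-C7 breaks. C1-C7 rises to a double bond, and C3-O8 rises to a double bond.

The step drawn here, read from left to right, is a loss of carbon dioxide from a 4-alkylidene beta-lactone to an allene.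

How high is the saddle point between these two sides? How does its height read as we go from one kind of energy to the next? And where does the path end?

Before we write down a number, we agree that unless something else is named, an energy here is an electronic energy at ωB97M-V/def2-TZVP on geometries from B3LYP-D3(BJ)/def2-SVP in the gas phase and a barrier is counted from the reactant at its lowest located minimum. For the bare electronic energy, the calculation gives this loss of carbon dioxide a barrier that comes to 51.9 kcal/mol in electronic energy above the reactant at its lowest located minimum at ωB97M-V/def2-TZVP//B3LYP-D3(BJ)/def2-SVP in the gas phase. Zero-point energy goes on the board next, and with it the step has a barrier that comes to 49.0 kcal/mol in electronic energy with zero-point energy above the reactant at its lowest located minimum at ωB97M-V/def2-TZVP//B3LYP-D3(BJ)/def2-SVP in the gas phase. Enthalpy is the next kind along, where we write a barrier that comes to 49.5 kcal/mol in enthalpy above the reactant at its lowest located minimum at ωB97M-V/def2-TZVP//B3LYP-D3(BJ)/def2-SVP in the gas phase. Free energy in its harmonic form then brings a barrier that comes to 48.0 kcal/mol in free energy (harmonic, 1 atm) above the reactant at its lowest located minimum at ωB97M-V/def2-TZVP//B3LYP-D3(BJ)/def2-SVP in the gas phase.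

Now we turn to the low modes. The treatment after Grimme places each vibration's entropy between that of a harmonic oscillator and that of a free rotor, nearer the rotor the softer the vibration, while zero-point energy and enthalpy stay harmonic. With this treatment, the saddle point sits at a barrier that comes to 48.3 kcal/mol in free energy (low modes after Grimme, 1 atm) above the reactant at its lowest located minimum at ωB97M-V/def2-TZVP//B3LYP-D3(BJ)/def2-SVP in the gas phase.

The standard state is the last thing to turn over. The harmonic treatment at the other standard state gives a barrier that comes to 48.0 kcal/mol in free energy (harmonic, 1 M) above the reactant at its lowest located minimum at ωB97M-V/def2-TZVP//B3LYP-D3(BJ)/def2-SVP in the gas phase. The Grimme treatment there gives a barrier that comes to 48.3 kcal/mol in free energy (low modes after Grimme, 1 M) above the reactant at its lowest located minimum at ωB97M-V/def2-TZVP//B3LYP-D3(BJ)/def2-SVP in the gas phase.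

That leaves the end of the path. The step shows a reaction energy of -4.4 kcal/mol in electronic energy between the minima at the two ends of the path at B3LYP-D3(BJ)/def2-SVP in the gas phase. The calculation also finds a reaction energy of -3.0 kcal/mol in electronic energy between the minima at the two ends of the path at ωB97M-V/def2-TZVP//B3LYP-D3(BJ)/def2-SVP in the gas phase.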